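As drawn in `CC(=O)c1ccc([C:9](=[O:1])[N:7](C)[SiH3:2])cc1>>CC(=O)c1ccc(/[C:9]([O:1][SiH3:2])=[N:7]\C)cc1`, N7 carries a methyl group and a silyl group. C9 carries the carbonyl oxygen O1 and a benzene ring, and that ring bears an acetyl group para to C9. Across the arrow, the Si2-O1 bond forms and the Si2-N7 bond breaks. C9-O1 drops to a single bond, and N7-C9 rises to a double bond.

As drawn, from left to right, this step is a 1,3-shift of a silyl group from nitrogen to oxygen.

What should this shift cost? The forecaster pictured silicon bridging N7 and O1 in the transition state. The forecaster reasoned that silicon tolerates five-coordination well. It expected the cost to come mainly from the tight ring and from partial loss of amide conjugation.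

Which side should lie lower? The forecaster reasoned that the silicon-oxygen bond is stronger than the silicon-nitrogen bond, and that this favours the product side. It argued that the lost conjugation between nitrogen and carbonyl should favour the reactant side. The forecaster concluded that the step should be uphill.

How high is the saddle point? What follows is electronic energy at ωB97M-V/def2-TZVP on geometries from B3LYP-D3(BJ)/def2-SVP in the gas phase wherever nothing else is named, with each barrier counted from the reactant at its lowest located minimum. The calculation finds a barrier of 10.3 kcal/mol in electronic energy above the reactant at its lowest located minimum at ωB97M-V/def2-TZVP//B3LYP-D3(BJ)/def2-SVP in the gas phase. The blind forecast of 22.0 kcal/mol for the barrier in electronic energy above the reactant at its lowest located minimum at ωB97M-V/def2-TZVP//B3LYP-D3(BJ)/def2-SVP in the gas phase came out 11.7 kcal/mol too high.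

Does that figure depend on the kind of energy? First along this line stands a barrier of 9.9 kcal/mol in electronic energy with zero-point energy above the reactant at its lowest located minimum at ωB97M-V/def2-TZVP//B3LYP-D3(BJ)/def2-SVP in the gas phase. Next comes a barrier of 9.5 kcal/mol in enthalpy above the reactant at its lowest located minimum at ωB97M-V/def2-TZVP//B3LYP-D3(BJ)/def2-SVP in the gas phase. The line continues with a barrier of 10.3 kcal/mol in free energy (harmonic, 1 atm) above the reactant at its lowest located minimum at ωB97M-V/def2-TZVP//B3LYP-D3(BJ)/def2-SVP in the gas phase. The standard state enters in a barrier of 10.3 kcal/mol in free energy (harmonic, 1 M) above the reactant at its lowest located minimum at ωB97M-V/def2-TZVP//B3LYP-D3(BJ)/def2-SVP in the gas phase.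

The treatment of low modes after Grimme gives each vibration an entropy between that of a harmonic oscillator and that of a free rotor, closer to the rotor the softer the vibration, while zero-point energy and enthalpy stay harmonic. Under that treatment the calculation has a barrier of 10.2 kcal/mol in free energy (low modes after Grimme, 1 atm) above the reactant at its lowest located minimum at ωB97M-V/def2-TZVP//B3LYP-D3(BJ)/def2-SVP in the gas phase. Its counterpart at the other standard state is a barrier of 10.2 kcal/mol in free energy (low modes after Grimme, 1 M) above the reactant at its lowest located minimum at ωB97M-V/def2-TZVP//B3LYP-D3(BJ)/def2-SVP in the gas phase.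

From where else can the count begin? The path has a minimum of its own at its reactant end, and from there the calculation reports a barrier of 10.3 kcal/mol in electronic energy above the minimum at the reactant end of the path at ωB97M-V/def2-TZVP//B3LYP-D3(BJ)/def2-SVP in the gas phase.

Where does the step lead? The path ends with a 3.1 kcal/mol reaction energy in electronic energy between the minima at the two ends of the path at ωB97M-V/def2-TZVP//B3LYP-D3(BJ)/def2-SVP in the gas phase. The geometry method alone yields a 4.7 kcal/mol reaction energy in electronic energy between the minima at the two ends of the path at B3LYP-D3(BJ)/def2-SVP in the gas phase. The separate molecules show a 3.1 kcal/mol reaction energy in electronic energy between the separate, relaxed molecules of the two sides at ωB97M-V/def2-TZVP//B3LYP-D3(BJ)/def2-SVP in the gas phase. As for the balance between the two sides, the blind forecast of 3.0 kcal/mol for the reaction energy in electronic energy between the separate, relaxed molecules of the two sides at ωB97M-V/def2-TZVP//B3LYP-D3(BJ)/def2-SVP in the gas phase came out 0.1 kcal/mol too low, which counts as a hit.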